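The forecaster thought first of a cyano group that would shift from oxygen to nitrogen while a three-membered ring opens. What has to be known before that thought can be weighed? The structures come before anything else. The reactant is `C[C:6]1([O:8][C:3]#N)C[NH:2]1`, and the product is `C[C:6](C[NH:2][C:3]#N)=[O:8]`. In the reactant C6 and N2 are two of the three atoms of the small ring, and C6 carries a methyl group and O8. O8 in turn carries C3, the carbon of the cyano group. Set beside the product, four things differ. N2-C6 breaks, and with it the small ring is gone. C3-O8 breaks. N2-C3 forms. C6-O8 rises to a double bond. The four reacting atoms N2, C6, O8 and C3 make up a ring of four at the transition state.

How high would the barrier be? The forecaster reasoned that opening the small ring and making a carbonyl group should release much energy. It thought that the cyano group would make C3 a good target for the nitrogen. Against this the forecaster argued that a four-centred arrangement would be awkward, and that breaking two bonds at once should cost something. It concluded that the barrier should be real but not severe.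

Where would the transition state lie? The forecaster reasoned that a product much more stable than the reactant should give an early transition state. It expected the new N2-C3 contact to be still long there, and it expected N2-C6 to be stretched only moderately from its ring value.

What does the saddle point look like? The calculation gives N2-C6 at 1.53 Å and C3-O8 at 1.60 Å and N2-C3 at 1.55 Å at the transition state. Lengths alone do not say how much of each bond is there, and a second measure is needed: by bond order is meant the Wiberg bond order in the IAO basis, by charge the IAO charge, at B3LYP-D3(BJ)/def2-SVP on the data set's geometries. On that measure the calculation gives N2-C6 with a bond order of 0.78 at the transition state, C3-O8 with a bond order of 0.63 and N2-C3 with a bond order of 0.75. For the fourth bond it gives C6-O8 with a bond order of 1.06. How far has each bond come between reactant and product? On the ring bond and the bond to oxygen: N2-C6 has made 23% of its change in bond order, and C3-O8 has made 47% of its change in bond order. On the new bond: N2-C3 has made 62% of its change in bond order. Across the set, the three forming and breaking bonds have made 44% of their change in bond order on average. On the ring bond against the other two: N2-C3 is further along than N2-C6 at the transition state, and at the transition state, C3-O8 is further along than N2-C6.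

Now the energies, and a convention must be fixed for them: unless something else is named, an energy here is an electronic energy at B3LYP-D3/TZVP in the gas phase, and a barrier is counted from the reactant as the data set optimised it on its own. The RGD1 data set reports no path followed from this saddle point at a DFT level; it assigned the saddle point to this reaction with a trained classifier; the energies, at B3LYP-D3/TZVP, are the set's own, and the bond orders and charges are ours, at B3LYP-D3(BJ)/def2-SVP on the set's geometries. The data set lists this step in the opposite direction: the side told here as the reactant is the one that it lists as the product, and the barrier told here is counted from the data set's own energies of the saddle point and of that side. For the climb the calculation gives a barrier in electronic energy at B3LYP-D3/TZVP in the gas phase (above the reactant as the data set optimised it on its own) that comes to 45.2 kcal/mol. What separates the two sides? The calculation gives a reaction energy of -37.5 kcal/mol in electronic energy at B3LYP-D3/TZVP in the gas phase (between the molecules of the two sides, each as the data set optimised it on its own). For the way back it gives a reverse barrier in electronic energy at B3LYP-D3/TZVP in the gas phase (above the product as the data set optimised it on its own) that comes to 82.7 kcal/mol.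

What became of each item of the forecast? On the barrier: the blind forecast of 28.0 kcal/mol for the barrier in electronic energy at B3LYP-D3/TZVP in the gas phase (above the reactant as the data set optimised it on its own) was 17.2 kcal/mol too low. On the ring bond: the blind forecast of 1.80 Å for N2-C6 at the transition state was 0.27 Å too long. On the new bond: the forecast of 1.95 Å for N2-C3 was 0.40 Å too long. On the position of the saddle point: the blind forecast that the transition state would be early does not hold: the saddle point is central.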